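I start with what is drawn. `C1CC1[N+:8](=[CH2:9])[O-:2]` has a methylene end, C9, double-bonded to N8. N8 carries a cyclopropyl ring and a formal plus charge. O2 sits on N8 with a formal minus charge, and O2 bears no substituent at all. So the two ends of this three-atom unit are C9 and O2, with the cyclopropyl ring on the atom between them.

Now the partner. `C[C:7]#[C:5]C1CCC1` has a carbon-carbon triple bond. C7 bears a methyl group and C5 bears a cyclobutyl ring. Both alkyne carbons carry an alkyl group, and neither carries a hydrogen.

Each alkyne carbon must bond to one end of the three-atom unit. I see two ways to pair them. I write path 1 as `C1CC1[N+:8](=[CH2:9])[O-:2].C[C:7]#[C:5]C1CCC1>>C[C:7]1=[C:5](C2CCC2)[O:2][N:8](C2CC2)[CH2:9]1`. Here C9-C7 forms and O2-C5 forms. I write path 2 as `C1CC1[N+:8](=[CH2:9])[O-:2].C[C:7]#[C:5]C1CCC1>>C[C:7]1=[C:5](C2CCC2)[CH2:9][N:8](C2CC2)[O:2]1`. Here C9-C5 forms and O2-C7 forms. So two bonds form on each path, and the same atoms are used both times. Only the pairing differs.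

I check the products. Path 1 ends at `C[C:7]1=[C:5](C2CCC2)[O:2][N:8](C2CC2)[CH2:9]1`, with the cyclobutyl-bearing carbon on oxygen. Path 2 ends at `C[C:7]1=[C:5](C2CCC2)[CH2:9][N:8](C2CC2)[O:2]1`, with the methyl-bearing carbon on oxygen. Each product has a five-membered ring of three carbons, one nitrogen and one oxygen. C9-N8 drops to a single bond in both. The triple bond between C7 and C5 ends as a double bond in both.

I pause at the fork. The forecaster reasoned that the two alkyl groups would leave the alkyne close to symmetric. It reasoned that O2 was the open end, with nothing on it. It thought that C9 was the tighter end, next to the cyclopropyl group on N8. It thought that the cyclobutyl group took up more room than the methyl group. Path 1 would put the cyclobutyl-bearing C5 on O2, and path 2 would force that ring to the C9 side. That should raise the transition state of path 2. It reasoned that the ring on C5 would donate slightly more than the methyl group and would leave C7 the more nucleophilic carbon, to meet the electrophilic C9 on path 1. The forecaster expected that path 1 would have the lower barrier.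

First the convention: energies are given in electronic energy at ωB97M-V/def2-TZVP//B3LYP-D3(BJ)/def2-SVP in the gas phase and a barrier is counted from the separated molecules, unless something else is named. On the two barriers, the blind forecast that path 1 would have the lower barrier does not hold: the barrier in electronic energy above the separated molecules at ωB97M-V/def2-TZVP//B3LYP-D3(BJ)/def2-SVP in the gas phase on path 1, 15.4 kcal/mol, and that on path 2, 14.6 kcal/mol, are about the same.

Now I look inside the saddle points. I need one convention for them: the bond orders are of Wiberg's kind, in the IAO basis, at B3LYP-D3(BJ)/def2-SVP. I take path 1. Its saddle point shows 2.12 Å for C9-C7 and 2.19 Å for O2-C5 at the transition state of path 1. C9-C7 has made 38% of its change in bond order, and O2-C5 has made 27% of its change in bond order.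

I do the same for the other pairing. Its saddle point shows 2.13 Å for C9-C5 and 2.17 Å for O2-C7 at the transition state of path 2. C9-C5 has made 37% of its change in bond order, and O2-C7 has made 28% of its change in bond order.

Where do these two saddle points stand along their paths? The transition state is early in both paths.

I come back to the gap. The barrier in electronic energy above the separated molecules at ωB97M-V/def2-TZVP//B3LYP-D3(BJ)/def2-SVP in the gas phase of path 2 and that of path 1 lie 0.8 kcal/mol apart, which counts as about the same. I commit to that reading: path 2 and path 1 lie too close to name a winner.

Now the two ring products. The reaction energy in electronic energy between the separate, relaxed molecules of the two sides at ωB97M-V/def2-TZVP//B3LYP-D3(BJ)/def2-SVP in the gas phase on path 1, -50.7 kcal/mol, and that on path 2, -50.6 kcal/mol, are about the same.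

One more look at the two barriers: the barrier in electronic energy above the separated molecules at B3LYP-D3(BJ)/def2-SVP in the gas phase on path 1, 10.4 kcal/mol, and that on path 2, 10.0 kcal/mol, are about the same.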